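Look at the groups first, class. In `CC/[CH:3]=[N+:7](/C)[O-:5]`, C3 carries an ethyl group and one hydrogen, and it is double-bonded to N7. N7 carries a methyl group and O5; it has the formal positive charge, and O5 has the formal negative one. Now the other molecule, `O=C(C(F)(F)F)[CH:9]=[CH2:6]`. C9 carries the trifluoroacetyl group, which is a carbonyl with a trifluoromethyl group on it, plus one hydrogen, and it is double-bonded to C6. C6 is a bare methylene end with two hydrogens. Put the two side by side and you have the whole step: `CC/[CH:3]=[N+:7](/C)[O-:5].O=C(C(F)(F)F)[CH:9]=[CH2:6]>>CC[C@H:3]1[N:7](C)[O:5][C@H:9](C(=O)C(F)(F)F)[CH2:6]1`.

The step drawn here, read from left to right, is a 1,3-dipolar cycloaddition of a nitrone to an alkene.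

Compare the two sides of that arrow, and you can read off what has to happen. C3 is joined to C6 and O5 to C9, so a ring closes. Two bonds form, C3-C6 and O5-C9. C3-N7 drops to a single bond, and C6-C9 drops to a single bond. Walk round the new ring and you meet C3, N7, O5, C9, C6 and then C3 again. The ring in the product has five members, with its nitrogen and oxygen side by side. The ethyl group stays on C3, and the trifluoroacetyl group stays on C9. The path you follow here runs through the endo transition state, with the carbonyl of the trifluoroacetyl group s-cis to the C6-C9 double bond.

Now for the path itself, with one convention in place: unless something else is named, barriers are counted from the complex of the two partners and given in electronic energy, in the gas phase, at B3LYP-D3(BJ)/def2-SVP. And one more: by bond order is meant the Wiberg bond order in the IAO basis, by charge the IAO charge.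

Keep your eye on C3-C6 and O5-C9 from here on. 1% of the way along the stretch of the path in which the bonds change, the electronic energy at B3LYP-D3(BJ)/def2-SVP in the gas phase lies 4.1 kcal/mol above the complex of the two partners; C3-C6 measures 2.76 Å (bond order 0.07), O5-C9 measures 2.70 Å (0.04).

Where does the transition state lie? The transition state lies at 42% of the stretch of the path in which the bonds change. Is that position early or late? Early or late is judged here by the bond orders: on average the two forming bonds have come 35% of their way at the transition state (early under 40%, late over 60%), which makes it early; the place on the way, in per cent of the stretch, is a second measure. And how high is it? The calculation gives a barrier that comes to 11.1 kcal/mol above the complex of the two partners, in electronic energy at B3LYP-D3(BJ)/def2-SVP in the gas phase. Beside it stands a barrier that comes to 14.7 kcal/mol above the complex of the two partners, in electronic energy at ωB97M-V/def2-TZVP//B3LYP-D3(BJ)/def2-SVP in the gas phase.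

Do C3-C6 and O5-C9 change together or one after the other? Along the path O5-C9 lags behind C3-C6.

Look at C3-C6 and O5-C9 once again. 50% of the way along the stretch of the path in which the bonds change, the electronic energy at B3LYP-D3(BJ)/def2-SVP in the gas phase lies 10.0 kcal/mol above the complex of the two partners; C3-C6 measures 1.85 Å (bond order 0.65), O5-C9 measures 2.35 Å (0.25). At 50% of that stretch the path is not yet at its end: the energy there lies 24.6 kcal/mol above the minimum at the product end of the path. For the step as a whole, the calculation arrives at a reaction energy that comes to -14.6 kcal/mol between the minima at the two ends of the path, in electronic energy at B3LYP-D3(BJ)/def2-SVP in the gas phase.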